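The question is which bonds change in `C[C:9](C)=[CH:3][CH2:6][S@:2](C)=[N:7]C(=O)CC#N>>C[C:9](C)([CH:3]=[CH2:6])[N:7](C(=O)CC#N)[S:2]C`, and how this step stands within its class. The step drawn here, read from left to right, is a [2,3] rearrangement of an allyl sulfilimine to an N-allyl sulfenamide. C9-N7 is the bond to be made and C6-S2 is the bond to be broken. Reactant and product are isomers. On the left stands the sulfilimine: S2 carries a methyl group, the methylene carbon C6 and a double bond to N7, and it is drawn with a defined configuration. N7 bears the cyanoacetyl group. C6 is joined to C3, a carbon with one hydrogen, and C3 is double-bonded to C9, which carries two methyl groups. The atoms C6, C3 and C9 form a three-carbon allyl unit, attached through C6 on the left and through C9 on the right. On the right stands the sulfenamide, and its N7 has three single bonds: to S2, to the carbonyl carbon of the cyanoacetyl group and to C9. C9 there carries its two methyl groups, N7 and C3. C9-C3 drops to a single bond. C3-C6 rises to a double bond, and C6 is a terminal methylene on the right. S2 in the product has two neighbours, the methyl carbon and N7, and it is drawn with no configuration. Each reaction energy is taken between the reactant and the product, each at its lowest located minimum; electronic energies in the gas phase are used throughout; the geometries come from B3LYP-D3(BJ)/def2-SVP and stay the same at both levels. For this step the calculation gives a reaction energy of -17.7 kcal/mol at B3LYP-D3(BJ)/def2-SVP and of -11.6 kcal/mol at ωB97M-V/def2-TZVP, a shift of +6.1 kcal/mol. For this class (70 counted steps), the shift has a median of +6.8 kcal/mol, eight of ten from +5.8 kcal/mol to +8.2 kcal/mol; among those counted, this step lies inside that span. With a further step of this class in hand, the class's rule gives that step's reaction energy at ωB97M-V/def2-TZVP as the one at B3LYP-D3(BJ)/def2-SVP plus 6.8 kcal/mol; 1.4 kcal/mol is the margin, as far as that span reaches from the median; what the margin covers is the shift's spread among the counted steps, not the error of either level. On this step: -17.7 kcal/mol plus 6.8 kcal/mol gives -10.9 kcal/mol, against -11.6 kcal/mol at ωB97M-V/def2-TZVP; the two values lie 0.7 kcal/mol apart, inside the margin; the rule aside, 6.1 kcal/mol separates the value at B3LYP-D3(BJ)/def2-SVP from the value at ωB97M-V/def2-TZVP.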